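The bonds to be made in `COC(=O)[N-:2][N+:3](C)=[CH2:9].CO/[CH:6]=[CH:5]/C>>COC(=O)[N:2]1[N:3](C)[CH2:9][C@@H:6](OC)[C@@H:5]1C` are C9-C6 and N2-C5, and of the bonds already present C9-N3 drops to a single bond and C6-C5 drops to a single bond. The step drawn here, read from left to right, is a 1,3-dipolar cycloaddition of an azomethine imine to an alkene. In the three-atom unit of `[CH2:9]=[N+:3](C)[N-:2]C(=O)OC`, N2 carries the formal negative charge and a methoxycarbonyl group, N3 carries the formal positive charge and a methyl group, and C9 is a methylene end joined to N3 by a double bond. In the alkene `C/[CH:5]=[CH:6]/OC`, C6 bears the methoxy group and C5 bears the methyl group, and the two groups are drawn trans across the double bond. As drawn, the methoxy-bearing C6 is paired with C9 and the methyl-bearing C5 with N2. The two ends of the three-atom unit, N2 and C9, thus take up the two alkene carbons, so the sequence N2, N3, C9 is closed into a ring through C6 and C5. The product `COC(=O)[N:2]1[C@@H:5](C)[C@H:6](OC)[CH2:9][N:3]1C` has a five-membered ring made of two nitrogen and three carbon atoms, and the formal charges of the left-hand side are gone from it. This ring carries four substituents: the methoxycarbonyl group, two methyl groups and the methoxy group. C5 and C6 are drawn as stereocentres, each with one hydrogen, while C9 stays a methylene group. The path followed here passes through the endo transition state. Endo and exo go by the alkene's methyl group here, and not by its ether group.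

Energies are given in electronic energy at B3LYP-D3(BJ)/def2-SVP in the gas phase and a barrier is counted from the complex of the two partners, unless something else is named. The bond orders are of Wiberg's kind, in the IAO basis and the charges are IAO charges. The atom pairs to watch along the path are C9 with C6 and N2 with C5. The point at 1% of the stretch of the path in which the bonds change has an electronic energy at B3LYP-D3(BJ)/def2-SVP in the gas phase of 7.8 kcal/mol above the complex of the two partners, with 2.63 Å for C9-C6 (bond order 0.06), 2.68 Å for N2-C5 (0.04). Where does the transition state lie? The transition state lies at 43% of the stretch of the path in which the bonds change. How high does it stand? The calculation gives a barrier of 18.5 kcal/mol above the complex of the two partners, in electronic energy at B3LYP-D3(BJ)/def2-SVP in the gas phase. Beside this stands a barrier of 21.6 kcal/mol above the complex of the two partners, in electronic energy at ωB97M-V/def2-TZVP//B3LYP-D3(BJ)/def2-SVP in the gas phase. How far have the two forming bonds changed at the transition state? At the transition state the two forming bonds stand, on average, at 38% of their change in bond order; under 40% counts as early and over 60% as late, so it is early; the per cent of the stretch measures something else, the place on the way. Along the path the bonds change in one stage.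

The bonds to look at now are C9-C6 and N2-C5. The point at 49% of the stretch of the path in which the bonds change has an electronic energy at B3LYP-D3(BJ)/def2-SVP in the gas phase of 17.9 kcal/mol above the complex of the two partners, with 2.03 Å for C9-C6 (bond order 0.54), 2.21 Å for N2-C5 (0.37). From the point at 49% of that stretch the energy has 50.5 kcal/mol yet to fall to the minimum at the product end of the path. The step has a reaction energy that comes to -32.6 kcal/mol between the minima at the two ends of the path, in electronic energy at B3LYP-D3(BJ)/def2-SVP in the gas phase.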